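`COC(=O)[C:5]1=[C:2](OC)[CH2:8][O:7][C:1](=O)[CH2:9]1`

A methoxy group sits on C2 and an ester group on C5, the two carbons of the ring double bond. C1 is the ring carbonyl carbon, bonded to O7 and C9. C8 and C9 are the methylene carbons on either side of the double bond.

What happens to this ring? The step as drawn is `COC(=O)[C:5]1=[C:2](OC)[CH2:8][O:7][C:1](=O)[CH2:9]1>>COC(=O)[C:5]([C:2](OC)=[CH2:8])=[CH2:9].O=[C:1]=[O:7]`. The step drawn here, read from left to right, is a retro-hetero-Diels-Alder loss of carbon dioxide from a 3,6-dihydro-2-pyranone to a diene. Two bonds break, C9-C1 and C8-O7. C5-C2 drops to a single bond, C9-C5 rises to a double bond, C2-C8 rises to a double bond and O7-C1 rises to a double bond.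

What should such a step cost, and what should it return? From the structures one would expect the methoxy group on C2 and the ester group on C5 to lower the barrier. The forecaster reasoned that carbon dioxide would be an extremely stable fragment to release. The forecaster expected a moderately downhill step, since the strong bonds of carbon dioxide and the conjugated diene should outweigh the bonds given up.

How high is the barrier, then? Energies are given in electronic energy at ωB97M-V/def2-TZVP//B3LYP-D3(BJ)/def2-SVP in the gas phase, unless something else is named, and a barrier is counted from the reactant at its lowest located minimum. The calculation finds a barrier in electronic energy above the reactant at its lowest located minimum at ωB97M-V/def2-TZVP//B3LYP-D3(BJ)/def2-SVP in the gas phase that comes to 52.4 kcal/mol. The blind forecast of 37.0 kcal/mol for the barrier in electronic energy above the reactant at its lowest located minimum at ωB97M-V/def2-TZVP//B3LYP-D3(BJ)/def2-SVP in the gas phase lies 15.4 kcal/mol under the calculated value.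

What does each kind of energy make of that climb? Zero-point energy is the vibrational energy that a molecule retains even at absolute zero. With that term included, the step shows a barrier in electronic energy with zero-point energy above the reactant at its lowest located minimum at ωB97M-V/def2-TZVP//B3LYP-D3(BJ)/def2-SVP in the gas phase that comes to 49.3 kcal/mol. Enthalpy comes next, with a barrier in enthalpy above the reactant at its lowest located minimum at ωB97M-V/def2-TZVP//B3LYP-D3(BJ)/def2-SVP in the gas phase that comes to 49.6 kcal/mol. Free energy in the harmonic treatment brings a barrier in free energy (harmonic, 1 atm) above the reactant at its lowest located minimum at ωB97M-V/def2-TZVP//B3LYP-D3(BJ)/def2-SVP in the gas phase that comes to 48.9 kcal/mol. The other standard state gives a barrier in free energy (harmonic, 1 M) above the reactant at its lowest located minimum at ωB97M-V/def2-TZVP//B3LYP-D3(BJ)/def2-SVP in the gas phase that comes to 48.9 kcal/mol. The low-mode treatment then brings a barrier in free energy (low modes after Grimme, 1 atm) above the reactant at its lowest located minimum at ωB97M-V/def2-TZVP//B3LYP-D3(BJ)/def2-SVP in the gas phase that comes to 49.1 kcal/mol. Its partner at the other standard state is a barrier in free energy (low modes after Grimme, 1 M) above the reactant at its lowest located minimum at ωB97M-V/def2-TZVP//B3LYP-D3(BJ)/def2-SVP in the gas phase that comes to 49.1 kcal/mol.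

From where is the climb counted? So far every figure has started at the reactant at its lowest located minimum. The minimum at the reactant end of the path is a starting point of its own. Counted from there, the step has a barrier in electronic energy above the minimum at the reactant end of the path at ωB97M-V/def2-TZVP//B3LYP-D3(BJ)/def2-SVP in the gas phase that comes to 51.0 kcal/mol.

Where does the step lead? The path ends with a reaction energy in electronic energy between the minima at the two ends of the path at ωB97M-V/def2-TZVP//B3LYP-D3(BJ)/def2-SVP in the gas phase that comes to -6.3 kcal/mol. The geometry level shows a reaction energy in electronic energy between the minima at the two ends of the path at B3LYP-D3(BJ)/def2-SVP in the gas phase that comes to -6.2 kcal/mol. The separate molecules show a reaction energy in electronic energy between the separate, relaxed molecules of the two sides at ωB97M-V/def2-TZVP//B3LYP-D3(BJ)/def2-SVP in the gas phase that comes to -0.2 kcal/mol. The blind forecast of -12.0 kcal/mol for the reaction energy in electronic energy between the separate, relaxed molecules of the two sides at ωB97M-V/def2-TZVP//B3LYP-D3(BJ)/def2-SVP in the gas phase lies 11.8 kcal/mol under the calculated value.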